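`CO[B:7](OC)[C@H:2]1[CH:3]=[CH:4][CH:9]=[C:8]1c1ccncc1>>CO[B:7](OC)[C:8]1(c2ccncc2)[CH:2]=[CH:3][CH:4]=[CH:9]1`

`CO[B:7](OC)[C@H:2]1[CH:3]=[CH:4][CH:9]=[C:8]1c1cccnc1>>CO[B:7](OC)[C:8]1(c2cccnc2)[CH:2]=[CH:3][CH:4]=[CH:9]1`

Read from left to right, both reactions drawn here are of one class: each is a [1,5]-sigmatropic shift of a boryl group around a cyclopentadiene ring.

The single change between the two structures is the position of the nitrogen in the pyridine ring on C8: the 4-pyridyl member is joined to C8 through the ring carbon para to the nitrogen, the 3-pyridyl member through the ring carbon meta to it. All other atoms are drawn alike in the two reactants. Each reactant is a cyclopentadiene whose five ring carbons are C2, C3, C4, C9 and C8. C2 is the saturated ring carbon; it bears one hydrogen and the boryl group, in which boron B7 carries two methoxy groups. C8 is bonded to C2 and to C9, and it holds the pyridyl group. The double bonds of the reactant ring are drawn at C3-C4 and C8-C9.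

In both members, B7-C8 forms and B7-C2 breaks. Within the ring, C8-C9 drops to a single bond, and so does C4-C3, while C2-C3 rises to a double bond, as does C9-C4. The pyridyl group thus stands directly on an atom that gains a bond, and the varied nitrogen lies further off, inside that group. Each product is a cyclopentadiene in which C8 is the saturated ring carbon, bearing both the boryl group and the pyridyl group, and C2 keeps its hydrogen.

All barriers here come from one level, B3LYP-D3(BJ)/def2-SVP, in the gas phase; a gap is called only where it is larger than 1.0 kcal/mol; no structure is optimised anew for the other kind of energy: geometries and harmonic frequencies are those of B3LYP-D3(BJ)/def2-SVP; the zero of both barriers is the reactant at its lowest located minimum; 298.15 K and 1 atm, ideal gas, are the conditions of the free energies.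

The barriers in electronic energy are 21.9 kcal/mol for the 4-pyridyl member and 19.6 kcal/mol for the 3-pyridyl member; between the two lies a gap of 2.3 kcal/mol, the 3-pyridyl member being the lower.

In free energy the barrier is 21.5 kcal/mol for the 4-pyridyl member and 19.6 kcal/mol for the 3-pyridyl member; the gap is 1.9 kcal/mol, and the lower barrier is the 3-pyridyl member's.

The 4-pyridyl member's barrier moves by -0.4 kcal/mol from electronic energy to free energy, the 3-pyridyl member's by 0.0 kcal/mol; the gap, the 3-pyridyl member's barrier less the 4-pyridyl member's, goes from -2.3 kcal/mol to -1.9 kcal/mol: a move of 0.4 kcal/mol.

Across 71 counted pairs of 53 reactions in this class, a gap moves by 0.3 kcal/mol in the median where a barrier moves by 0.6 kcal/mol (sizes alone), and by 0.7 kcal/mol or less in eight pairs of ten; counted over the 45 pairs whose gap is called in electronic energy: the same order in free energy in 36, the other order in none, too close to call in 9; this pair is among those counted.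

With a further pair of the class in view, what the gap is in electronic energy serves as the estimate in free energy, and eight of ten stay within 0.7 kcal/mol of that; against a gap's 0.3 kcal/mol, a barrier's own median move is 0.6 kcal/mol: twice as much or more; how true the harmonic treatment is lies outside these numbers.

For this pair the gap's move is 0.4 kcal/mol: within the 0.7 kcal/mol that covers eight cases of ten; the order of the two holds, with the 3-pyridyl member the lower in electronic energy as in free energy.

How often such an estimate holds was counted on some computed cases of the class; for further cases it may hold less often.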